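Question: for the shift of the allyl group in `[CH2:1]=[CH:4][CH2:9][S:5][C:2](=[CH2:8])SC` from sulfur to carbon, how high is the barrier, and which different numbers can carry that name?

Start with the groups as drawn. C2 carries two sulfur atoms, S5 and the sulfur of a methylthio group, and it is doubly bonded to the methylene end C8. S5 is joined through the methylene C9 to the vinyl unit of C4 and C1. Neither C8 nor C1 bears anything but hydrogen. In the product `[CH2:9]=[CH:4][CH2:1][CH2:8][C:2](=[S:5])SC` the C8-C1 bond forms and the S5-C9 bond breaks. C2-S5 rises to a double bond, as does C9-C4. C8-C2 drops to a single bond, and so does C4-C1. The reacting atoms form a ring of six atoms at the transition state, in a chair shape.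

The forecaster reasoned that a long, weak bond from sulfur to carbon should cost little to stretch. It reasoned that the methylthio group on C2 would push electron density toward C8, which should ease the attack on C1. For the reaction energy, the forecaster thought that the weak pi bond from carbon to sulfur alone would leave little driving force. It expected donation from the remaining methylthio sulfur and the strong new carbon-carbon bond to add to the release of energy.

Now the energies need a convention: the level is ωB97M-V/def2-TZVP//B3LYP-D3(BJ)/def2-SVP in the gas phase and the energies are given in electronic energy, unless something else is named; a barrier is counted from the reactant at its lowest located minimum. The saddle point then stands for a 22.7 kcal/mol barrier in electronic energy above the reactant at its lowest located minimum at ωB97M-V/def2-TZVP//B3LYP-D3(BJ)/def2-SVP in the gas phase. On this height, the blind forecast of 23.0 kcal/mol for the barrier in electronic energy above the reactant at its lowest located minimum at ωB97M-V/def2-TZVP//B3LYP-D3(BJ)/def2-SVP in the gas phase came out 0.3 kcal/mol too high, which counts as a hit. The two sides of the step are separated by a -12.3 kcal/mol reaction energy in electronic energy between the separate, relaxed molecules of the two sides at ωB97M-V/def2-TZVP//B3LYP-D3(BJ)/def2-SVP in the gas phase. The blind forecast of -10.0 kcal/mol for the reaction energy in electronic energy between the separate, relaxed molecules of the two sides at ωB97M-V/def2-TZVP//B3LYP-D3(BJ)/def2-SVP in the gas phase came out 2.3 kcal/mol too high.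

Next, the kind of energy. With the vibrations at rest included, going from electronic energy to electronic energy with zero-point energy at B3LYP-D3(BJ)/def2-SVP in the gas phase moves the barrier, counted from the reactant at its lowest located minimum, by 0.0 kcal/mol, which counts as about the same. The enthalpy of activation is the difference in heat content between saddle point and reactant, thermal energy of motion included. Its value is a 21.9 kcal/mol barrier in enthalpy above the reactant at its lowest located minimum at ωB97M-V/def2-TZVP//B3LYP-D3(BJ)/def2-SVP in the gas phase. The harmonic treatment yields a 24.0 kcal/mol barrier in free energy (harmonic, 1 atm) above the reactant at its lowest located minimum at ωB97M-V/def2-TZVP//B3LYP-D3(BJ)/def2-SVP in the gas phase.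

Then the level of theory: on the geometries optimised at B3LYP-D3(BJ)/def2-SVP, the saddle point's and those of the minima on both sides, the barrier in electronic energy above the reactant at its lowest located minimum in the gas phase comes to 16.2 kcal/mol at B3LYP-D3(BJ)/def2-SVP, 17.5 kcal/mol at B3LYP-D3(BJ)/def2-TZVP, 22.0 kcal/mol at ωB97X-D/6-311+G(d,p) and 22.7 kcal/mol at ωB97M-V/def2-TZVP. Against the level of the geometry, set against B3LYP-D3(BJ)/def2-SVP, ωB97X-D/6-311+G(d,p)//B3LYP-D3(BJ)/def2-SVP raises the barrier, counted from the reactant at its lowest located minimum, by 5.8 kcal/mol, both in electronic energy in the gas phase.

The number to quote for the free energy with treated low modes and the molar standard state is a 23.5 kcal/mol barrier in free energy (low modes after Grimme, 1 M) above the reactant at its lowest located minimum at ωB97M-V/def2-TZVP//B3LYP-D3(BJ)/def2-SVP in the gas phase.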